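Which bonds change when this bicyclic molecule gives up its dinitrogen, and what stands on each side of the step?

Start with the groups on the reacting atoms in `COC(=O)[C@:8]12[C@](C)([N+](=O)[O-])C[C@H:9]([CH:4]=[N:3]1)[N:1]=[N:7]2>>COC(=O)[C:8]1=[N:3][CH:4]=[CH:9]C[C@@]1(C)[N+](=O)[O-].[N:1]#[N:7]`: C8 carries a methyl ester group and is joined to a ring carbon bearing a methyl group and a nitro group, while C9 carries one hydrogen and is joined to a methylene carbon. Those two ring carbons are bonded to each other and make up one of three two-atom bridges between C8 and C9.

As drawn, from left to right, this step is a retro-Diels-Alder loss of dinitrogen from the bicyclic adduct of an azine and an alkene.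

On the left stands a single molecule with C8 and C9 as its bridgeheads. The second bridge is an imine unit, with N3 on C8, C4 on C9 and a double bond C4-N3. The third is an azo unit, with N7 on C8, N1 on C9 and a double bond N7-N1.

On the right stand two molecules. One is dinitrogen, made of N1 and N7. The other is a six-membered ring with N3 as its one ring nitrogen, and C4 carries a hydrogen between N3 and C9.

Two bonds break: C8-N7 and N1-C9. No two atoms that were apart on the left become bonded on the right. Among atoms already joined, C8-N3 rises to a double bond, C9-C4 rises to a double bond, C4-N3 drops to a single bond, and N7-N1 rises to a triple bond. C8 and C9 are stereocentres as drawn on the left; on the right each stands in a double bond and is no stereocentre.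

Each reaction energy is taken between the separate, relaxed molecules of the two sides; electronic energies in the gas phase are used throughout; the two levels differ in how the energy is computed, not in the structures: the geometries are those of B3LYP-D3(BJ)/def2-SVP. The reaction energy of this step is -40.9 kcal/mol at M06-2X/def2-TZVP, -38.3 kcal/mol at ωB97M-V/def2-TZVP: a shift of +2.6 kcal/mol. In this class, with 538 steps counted, the shift has its median at +2.1 kcal/mol; +1.8 kcal/mol to +2.5 kcal/mol holds eight of ten; this step, one of those counted, lies over that span. For a further step in this class, the reaction energy at ωB97M-V/def2-TZVP is estimated as the one at M06-2X/def2-TZVP plus 2.1 kcal/mol, with a margin of 0.4 kcal/mol, as far as that span reaches from the median; the margin is on the shift between the two levels alone, not on how accurate either level is. This step by the rule: -40.9 kcal/mol plus 2.1 kcal/mol comes to -38.8 kcal/mol; the value computed at ωB97M-V/def2-TZVP is -38.3 kcal/mol, 0.5 kcal/mol away, outside the margin.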